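Question: how does `NC1=NCC(O)N1N` rearrange to `N/N=C(\N)N1CC1O`, in what sequence do the bonds at the migrating carbon change, where does the transition state lie, and how high is the barrier?

Start with the drawn structures. In `N[C:4]1=[N:6]C[CH:9](O)[N:5]1N` a five-membered ring holds C4, N5, N6, C9 and one methylene carbon. C4 bears an amino group outside the ring. C4 is drawn with a double bond to N6 and a single bond to N5. N5 bears an amino group of its own and is bonded to C9. C9 bears a hydroxyl group and is joined to the methylene carbon, which in turn is joined to N6. In `N/[C:4]([N:6]1C[CH:9]1O)=[N:5]\N` C9 sits on N6, so a three-membered ring of N6, the methylene carbon and C9 has closed. The bond C9-N6 forms and the bond C9-N5 breaks. The bond N5-C4 rises to a double bond, and C4-N6 drops to a single bond. At the saddle point the reacting atoms C4, N5, C9 and N6 make up a ring of four atoms.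

What would one expect from the structures alone? The forecaster reasoned that the hydroxyl group on C9 could steady positive charge on that carbon, so that stretching the old bond should cost less than at a bare methylene. It reasoned that the amino group on N5 would help this nitrogen carry off the electron pair. The lone pair on N6 was expected to have to swing toward C9 while the double bond shifts. The forecaster concluded that the old bond would give way before the new one closes, and that the path would run in two stages, a heterolysis and then a ring closure. The forecaster thought that the three-membered ring makes the product costly, so the transition state should be late. A high barrier was expected for lack of a solvent to steady separated charge.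

Now the path, from the reactant end. Two conventions are needed: barriers are counted from the minimum at the reactant end of the path; unless something else is named they are given in electronic energy, in the gas phase, at B3LYP-D3(BJ)/def2-SVP, and by bond order is meant the Wiberg bond order in the IAO basis. The place to look is C9 and its two nitrogen neighbours: 25% into the stretch of the path in which the bonds change, the electronic energy at B3LYP-D3(BJ)/def2-SVP in the gas phase stands at 42.0 kcal/mol above the minimum at the reactant end of the path; C9-N6 is 2.40 Å long (bond order 0.06), C9-N5 is 2.04 Å long (0.58). Next, look at the same two distances at the top of the profile: 64% into that stretch the energy stands at 62.2 kcal/mol; C9-N6 is 2.22 Å long (bond order 0.34), C9-N5 is 2.54 Å long (0.17).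

On the sequence of the two bonds at C9: the blind forecast that C9-N5 would change before C9-N6 along the path holds: along the path C9-N6 lags behind C9-N5. The forecast that the path would run in two stages does not hold: along the path the bonds change in one stage. As for the place of the saddle point, the forecast that the transition state would be late does not hold: judged by how far the bond changes have come, the transition state is central.

That leaves the height. The climb comes out as a 62.2 kcal/mol barrier in electronic energy above the minimum at the reactant end of the path at B3LYP-D3(BJ)/def2-SVP in the gas phase. On the same geometries the second method yields a 67.3 kcal/mol barrier in electronic energy above the minimum at the reactant end of the path at ωB97M-V/def2-TZVP//B3LYP-D3(BJ)/def2-SVP in the gas phase. Regarding the height, the blind forecast of 50.0 kcal/mol for the barrier in electronic energy above the minimum at the reactant end of the path at B3LYP-D3(BJ)/def2-SVP in the gas phase came out 12.2 kcal/mol too low.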